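`Clc1ccc(-c2ccccc2[CH:1]=[O:5])s1.[RuH:3]1<-2<-3<-4<-5<-6(<-[NH:4](C)CC[O]1)<-[c]1(C)[cH]6[c]5(C)[cH]4[c]3([cH]12)C`

The organic partner is a benzaldehyde: its formyl group, C1 double-bonded to O5, is bound to a benzene ring, and the neighbouring ring carbon bears a chlorothienyl group. The step carries this aldehyde to its benzyl alcohol, with the ruthenium complex as hydrogen donor: `Clc1ccc(-c2ccccc2[CH:1]=[O:5])s1.[RuH:3]1<-2<-3<-4<-5<-6(<-[NH:4](C)CC[O]1)<-[c]1(C)[cH]6[c]5(C)[cH]4[c]3([cH]12)C>>Clc1ccc(-c2ccccc2[CH2:1][OH:5])s1.[Ru:3]<-1<-2<-3<-4<-56([N:4](C)CC[O]6)<-[cH]6[c]1([cH]5[c]2(C)[cH]4[c]36C)C`

The neural network potential OrbMol v2 supplied both geometries and energies. Before reading the complex, take the notation. Arrows mark atoms through which ligands lend electrons to the metal, and arrows from neighbouring carbons stand together for one side-on hold. In the starting complex Ru3 holds mesitylene and an amino alkoxide. Ru3 also holds the hydride H3, and N4, which bears a methyl group and the ethylene bridge to the alkoxide oxygen, holds the proton H4. What happens here is a transfer of two hydrogens, one from ruthenium and one from nitrogen, to a carbonyl group. As drawn, C1-H3 and O5-H4 form while Ru3-H3 and N4-H4 break. The donors Ru3 and N4 are bonded to each other, as are the acceptors C1 and O5. In the drawn end form, the alcohol has taken both hydrogens and the complex keeps its mesitylene and its nitrogen-oxygen ligand.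

The drawing leaves questions open. Do the molecules part at either end of the step? How far has each hydrogen travelled at the transition state? Do the hydrogens go in one stage or in separate stages?

At the start and at the end the two molecules make up one complex. No bond lengths are given for the start and the end, as too few were checked. The hydride comes first: at the transition state C1-H3 is 1.17 Å, and Ru3-H3 comes to 2.05 Å at the saddle. Then the proton: N4-H4 stands at 1.14 Å in the transition structure, and O5-H4 is 1.40 Å at the saddle. In the frame, Ru3-N4 is 2.12 Å at the saddle point, and at the saddle point O5-C1 stands at 1.34 Å. Along the paths of the hydrogens, the angle Ru3-H3-C1 measures 141° at the transition state, and the angle N4-H4-O5 is 170° in the transition structure. The hydride still bridges metal and carbon at the transition state, nearer to carbon, while the proton is on the move. A stop on the way, at an ion pair in which only the hydride has moved, is not ruled out by this method, and it would mean a second saddle point.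

OrbMol v2 imitates ωB97M-V/def2-TZVPD, and a small network trained at this level on similar steps corrected the electronic energies. Zero-point energy is missing from the electronic energies, and a hydrogen moves in this step. Values are gas-phase electronic energy, counted from the starting form. The forward step takes a climb of 7.7 kcal/mol to the saddle point. The barrier starts from one conformer and arrangement of the partners, and a lower one is not ruled out. The end lies 3.1 kcal/mol below the start, and the products face 10.8 kcal/mol for the reverse step.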